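How do I read this step from its structures, and what margin do I keep on a further step of its class?

Take the drawing first, `C=[C:6]1[O:4][C:3](=O)[C@:9]1(C)c1ccco1>>C=[C:6]=[O:4].C[C:9](c1ccco1)=[C:3]=O`: a methyl group and a furan ring sit on C9, the furan joined through the carbon next to its oxygen, and a methylene end sits on C6 through a double bond. The step drawn here, read from left to right, is a [2+2] cycloreversion of a 4-alkylidene beta-lactone to two ketenes.

The four-membered ring of the reactant runs from C9 to C3, from C3 to O4, from O4 to C6 and from C6 back to C9. C3 carries a carbonyl oxygen outside the ring. Two opposite sides of this ring are lost: C9-C6 breaks and C3-O4 breaks. On the two remaining sides, C9-C3 rises to a double bond and O4-C6 rises to a double bond. One product, `C=[C:6]=[O:4]`, contains C6, which stands between the methylene carbon and O4 and is double-bonded to each. The other product, `C[C:9](=[C:3]=O)c1ccco1`, contains C3, which stands between C9 and its oxygen and is double-bonded to each. C9, a stereocentre as drawn in the reactant, has three neighbours in this product.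

The structures are the gas-phase ones throughout, and a solvent model is laid on them in single-point calculations; all barriers rest on electronic energies from B3LYP-D3(BJ)/def2-SVP; every barrier is taken from the reactant at its lowest located minimum. For this step a barrier of 47.4 kcal/mol in the gas phase stands beside one of 45.9 kcal/mol in a conductor-like polarizable continuum model of toluene; that makes a shift of -1.5 kcal/mol. In the class as counted, 55 steps, the shift of the barrier has -2.5 kcal/mol as its median and -3.6 kcal/mol to -1.5 kcal/mol as the span of eight in ten; this step is one of the counted; it lies at the upper edge of that span. Turning to a further step of this class, take 2.5 kcal/mol off its barrier in the gas phase to estimate the one in the conductor-like model of toluene, plus or minus 1.1 kcal/mol (so far does the span reach from its median); no error of a continuum model is in that margin, only the spread of the shift. Carried out on this step, the rule gives 47.4 kcal/mol less 2.5 kcal/mol, that is 44.9 kcal/mol; the barrier computed in the conductor-like model of toluene is 45.9 kcal/mol; the gap, 1.0 kcal/mol, lies inside the margin; the barrier in the gas phase, left as it is, lies 1.5 kcal/mol from the value computed in the conductor-like model of toluene.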